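Notes to self on a single step. Reactant end of the path, where no bond has started to change and every atom still has its drawn neighbours: `C=C[C:4](C(=O)OC)=[N+:3]=[N-:9].FC(F)(F)[C:5]#[CH:2]>>C=C[C@@:4]1(C(=O)OC)[N:3]=[N:9][CH:2]=[C:5]1C(F)(F)F`. As drawn, from left to right, this step is a 1,3-dipolar cycloaddition of a diazo compound to an alkyne.

Take the diazo partner, `C=C[C:4](=[N+:3]=[N-:9])C(=O)OC`. Its three reacting atoms run in a chain: C4, N3, N9. C4 is the diazo carbon, joined by a double bond to N3, which carries the formal plus charge. N9 stands at the end of the chain and carries the formal minus charge. C4 also holds two groups: a vinyl group and a methyl ester group, the ester attached through its carbonyl carbon. The other partner, `[CH:2]#[C:5]C(F)(F)F`, is a terminal alkyne with the triple bond C5-C2. C2 carries a hydrogen. C5 carries a trifluoromethyl group.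

Now the bond changes, read off the two sides. Two bonds form: C4-C5 and N9-C2. No bond breaks. C4-N3 drops to a single bond. C5-C2 is triple on the left and double on the right. N3-N9 is drawn as a double bond on both sides, and the formal charges on N3 and N9 are gone in the product. At the saddle point, C4, N3, N9, C2 and C5 form a ring of five atoms.

The product, `C=C[C@@:4]1(C(=O)OC)[N:3]=[N:9][CH:2]=[C:5]1C(F)(F)F`, is a five-membered ring with two adjacent nitrogens. Going round it: C4, N3, N9, C2, C5, back to C4. C4 now has four single bonds: to N3, to C5, to the vinyl group and to the ester group. It is a stereocentre, drawn with one configuration. The new bond C4-C5 joins the carbon bearing the vinyl and ester groups to the carbon bearing the trifluoromethyl group. The new bond N9-C2 joins the end nitrogen to the carbon bearing the hydrogen. C2 and C5 keep those substituents and now share the ring's carbon-carbon double bond. The vinyl group and the ester group stand unchanged in the product.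

How far a bond has come means the share that it has made of its change in Wiberg bond order between the path's two ends; energies are electronic, at B3LYP-D3(BJ)/def2-SVP, in the gas phase, counted from the complex of the two partners. The barrier comes to 18.3 kcal/mol, the reaction energy to -37.5 kcal/mol. The saddle point in numbers: C4-C5 2.29 Å (bond order 0.27) and N9-C2 2.15 Å (bond order 0.33). On the mean the two forming bonds have come 29% of their way at the saddle point; the 233 steps of its class computed alike show a median of 27%, eight of ten between 23% and 30%: this step lies at the upper edge of that span, within a point of its end. Cut in two at their median reaction energy, -44.0 kcal/mol, these steps part so: the more downhill half has its saddle points at a median of 25%, the other half at 28%: in this class the bonds have come less far at the saddle points of the more downhill steps; this step is of the less downhill half. From class to class: of the 87 classes computed alike, the third whose median reaction energies are the most downhill (-107.9 kcal/mol to -31.5 kcal/mol) has its classes' saddle points at a median of 27%, the middle third 39%, the third at the uphill end (-9.5 kcal/mol to +39.7 kcal/mol) 51%; this step's class, at -44.0 kcal/mol, is of the first third; for related steps textbooks know this direction, the more downhill the earlier the saddle point, as the Hammond postulate. In this step's class the bonds have come within 4 points of the class's median in eight of ten or more of the steps: so much to allow for on a next step of the class; less far the more downhill that next step is.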